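The question is which bonds change in the step `[F:7][C:9][F:8].Fc1ccccc1[C:2]#[C:3]C(F)(F)F>>Fc1ccccc1[C:2]1=[C:3](C(F)(F)F)[C:9]1([F:7])[F:8]`, and what barrier the calculation gives for it. The alkyne `Fc1ccccc1[C:2]#[C:3]C(F)(F)F` has two unlike ends. C2 carries a benzene ring with one fluorine on the ring carbon next to the point of attachment, and C3 carries a trifluoromethyl group. Neither alkyne carbon bears a hydrogen. The partner `[F:7][C:9][F:8]` is a single carbon, C9, with two fluorines, F7 and F8, and no other substituent; C9 has two bonds and no formal charge. The step drawn here, read from left to right, is an addition of a singlet carbene to an alkyne (a cyclopropene forms).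

Two bonds form, C9-C2 and C9-C3, and both start from the same carbon. The alkyne ends are unlike, so these are two distinct new bonds: C9-C2 ends at the carbon that bears the aromatic ring, and C9-C3 at the carbon that bears the trifluoromethyl group. No bond breaks in the drawing. C2-C3 is a triple bond in the alkyne and drops to a double bond in the product. New in the product `Fc1ccccc1[C:2]1=[C:3](C(F)(F)F)[C:9]1([F:7])[F:8]` is a three-membered ring of C2, C3 and C9. Its double bond lies between C2 and C3, and its third corner, C9, is a ring carbon with four bonds, two of them to fluorine.

The geometries come from B3LYP-D3(BJ)/def2-SVP; the barriers, electronic energies in the gas phase, count from the separated molecules. The barrier of this step: 5.7 kcal/mol at B3LYP-D3(BJ)/def2-SVP; 13.2 kcal/mol at ωB97M-V/def2-TZVP; the move, +7.5 kcal/mol. In its class 112 steps are computed alike, median move +6.8 kcal/mol; the middle eight tenths reach from +5.8 kcal/mol to +7.5 kcal/mol: this step lies at the upper edge of that span. For a next step computed alike expect the barrier at ωB97M-V/def2-TZVP within 1.0 kcal/mol of its barrier at B3LYP-D3(BJ)/def2-SVP plus the class's median: no fewer than eight of ten counted steps lay within the allowance. Taken as it is, this step's barrier at B3LYP-D3(BJ)/def2-SVP misses the one at ωB97M-V/def2-TZVP by 7.5 kcal/mol; the sum with the median, 12.5 kcal/mol, is 0.7 kcal/mol off, within the allowance. This step is itself among the 112 steps counted.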